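`C[Si](C)(C)c1cc[c:5]([O:7]/[CH:1]=[N:6]/C)nc1`

Let us take this case bond by bond: C5-N6 has to form and C5-O7 has to break. Here is the reaction as drawn, with labels on the reacting atoms: `C[Si](C)(C)c1cc[c:5]([O:7]/[CH:1]=[N:6]/C)nc1>>C[Si](C)(C)c1cc[c:5]([N:6](C)[CH:1]=[O:7])nc1`. As drawn, from left to right, this step is a Chapman rearrangement.

Read the left side with me. You see a six-membered pyridine ring, and it carries a trimethylsilyl group. C5 is the ring carbon beside the ring nitrogen, and it holds O7. O7 is joined to C1, C1 bears one hydrogen, and C1 is double-bonded to N6, which carries a methyl group. Now read the right side. C5 holds N6, N6 keeps its methyl group and is joined to C1, and C1 is double-bonded to O7. So the ring carbon has traded its oxygen for a nitrogen, and C1 stays bonded to both O7 and N6 on either side of the arrow. Notice what that does at C1: O7-C1 rises to a double bond, and C1-N6 drops to a single bond. The trimethylsilyl group stands on the ring on both sides of the arrow.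

Now you need numbers, and two conventions go with them. Energies are given in electronic energy at B3LYP-D3(BJ)/def2-SVP in the gas phase and a barrier is counted from the minimum at the reactant end of the path, unless something else is named. By bond order is meant the Wiberg bond order in the IAO basis.

Let us walk the path from the reactant end. Keep your eye on C5 and on its neighbours N6 and O7. 25% of the way along the stretch of the path in which the bonds change, the electronic energy at B3LYP-D3(BJ)/def2-SVP in the gas phase lies 35.8 kcal/mol above the minimum at the reactant end of the path; C5-N6 measures 1.94 Å (bond order 0.32), C5-O7 measures 1.61 Å (0.69).

Where does the transition state lie? The transition state is reached at 34% of the stretch of the path in which the bonds change. How far have the bond changes come there? Judged by how far the bond changes have come at the transition state, 45% on average (under 40% early, over 60% late), the transition state is central; the per cent of the stretch says where it lies on the way, which is another measure. And how high does that point stand? The climb comes out as a 38.5 kcal/mol barrier at B3LYP-D3(BJ)/def2-SVP in the gas phase, in electronic energy, above the minimum at the reactant end of the path. Next to it stands a 39.9 kcal/mol barrier at ωB97M-V/def2-TZVP//B3LYP-D3(BJ)/def2-SVP in the gas phase, in electronic energy, above the minimum at the reactant end of the path.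

Now, what about the two bonds at C5: do C5-N6 and C5-O7 change together, or one after the other? Along the path C5-N6 and C5-O7 change together. The path has a single stage.

Go on along the path and look again at C5, N6 and O7. 75% of the way along the stretch of the path in which the bonds change, the electronic energy at B3LYP-D3(BJ)/def2-SVP in the gas phase lies 1.4 kcal/mol above the minimum at the reactant end of the path; C5-N6 measures 1.49 Å (bond order 0.92), C5-O7 measures 2.26 Å (0.04). The point at 75% of that stretch is not the path's end: its energy stands 26.5 kcal/mol above the minimum at the product end of the path. The step as a whole has a -25.1 kcal/mol reaction energy at B3LYP-D3(BJ)/def2-SVP in the gas phase, in electronic energy, between the minima at the two ends of the path.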